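Two carbon-carbon bonds have to be made between `Cl/[CH:9]=[CH:4]/[CH:5]=[CH2:3]` and `C/[CH:2]=[CH:6]/C#N`, and the fork lies in which termini are joined. In the two ortho paths C3-C2 forms and C9-C6 forms, which places the chlorine-bearing C9 beside the cyano-bearing C6 in the product. In the two meta paths C3-C6 forms and C9-C2 forms, and C9 then stands beside the methyl-bearing C2. Within the diene C3-C5 drops to a single bond, C4-C9 drops to a single bond, and C5-C4 rises to a double bond; the double bond between C2 and C6 of the nitrile becomes single. Each pairing of termini comes in an exo and an endo form, and in every one the reacting atoms form a ring of six atoms at the transition state. The four products are `C[C@@H]1CC=C[C@H](Cl)[C@H]1C#N` (exo ortho), `C[C@H]1CC=C[C@H](Cl)[C@@H]1C#N` (endo ortho), `C[C@H]1[C@@H](Cl)C=CC[C@@H]1C#N` (exo meta) and `C[C@H]1[C@H](C#N)CC=C[C@@H]1Cl` (endo meta).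

Three questions are open. How far have the two new bonds come at each saddle point? How evenly do they share the change? How high is each barrier from the common zero?

On the measure of progress, the bond orders are of Wiberg's kind, in the IAO basis, at B3LYP-D3(BJ)/def2-SVP. For exo ortho, C3-C2 stands at 45% of its change in bond order at the transition state of the exo ortho path, and C9-C6 stands at 28% of its change in bond order. The calculation states the order outright: at the transition state of the exo ortho path, C9-C6 is less advanced than C3-C2. For endo ortho, C3-C2 stands at 43% of its change in bond order at the transition state of the endo ortho path, and C9-C6 stands at 29% of its change in bond order. Turning to exo meta, C3-C6 stands at 34% of its change in bond order at the transition state of the exo meta path, and C9-C2 stands at 40% of its change in bond order. For endo meta, C3-C6 stands at 34% of its change in bond order at the transition state of the endo meta path, and C9-C2 stands at 37% of its change in bond order; here at the transition state of the endo meta path, C9-C2 and C3-C6 are about equally far along. As to the position of the saddle points along the change, the transition state is early in all four paths. The evenness of the two bonds is condensed into a single index, given in rising order of the synchronicity at the transition state: the exo ortho path, 0.77, and the endo ortho path, 0.81, about the same; the exo meta path, 0.91, and the endo meta path, 0.95, about the same.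

The energies need a convention: what follows is electronic energy at ωB97M-V/def2-TZVP on geometries from B3LYP-D3(BJ)/def2-SVP in the gas phase wherever nothing else is named, with each barrier counted from the separated molecules. The exo ortho path has a 20.6 kcal/mol barrier in electronic energy above the separated molecules at ωB97M-V/def2-TZVP//B3LYP-D3(BJ)/def2-SVP in the gas phase on the exo ortho path. The endo ortho path shows a 21.6 kcal/mol barrier in electronic energy above the separated molecules at ωB97M-V/def2-TZVP//B3LYP-D3(BJ)/def2-SVP in the gas phase on the endo ortho path. The exo meta path comes to a 20.2 kcal/mol barrier in electronic energy above the separated molecules at ωB97M-V/def2-TZVP//B3LYP-D3(BJ)/def2-SVP in the gas phase on the exo meta path. The endo meta path has a 21.5 kcal/mol barrier in electronic energy above the separated molecules at ωB97M-V/def2-TZVP//B3LYP-D3(BJ)/def2-SVP in the gas phase on the endo meta path. Across the four, the computed values span a range of 1.4 kcal/mol between the lowest and the highest value of the barrier in electronic energy above the separated molecules at ωB97M-V/def2-TZVP//B3LYP-D3(BJ)/def2-SVP in the gas phase in the series.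

What is released on ring closure? For exo ortho the calculation finds a reaction energy of -44.8 kcal/mol in electronic energy between the separate, relaxed molecules of the two sides at ωB97M-V/def2-TZVP//B3LYP-D3(BJ)/def2-SVP in the gas phase on the exo ortho path. Endo ortho has a reaction energy of -43.2 kcal/mol in electronic energy between the separate, relaxed molecules of the two sides at ωB97M-V/def2-TZVP//B3LYP-D3(BJ)/def2-SVP in the gas phase on the endo ortho path. Exo meta has a reaction energy of -44.6 kcal/mol in electronic energy between the separate, relaxed molecules of the two sides at ωB97M-V/def2-TZVP//B3LYP-D3(BJ)/def2-SVP in the gas phase on the exo meta path, and endo meta has a reaction energy of -45.8 kcal/mol in electronic energy between the separate, relaxed molecules of the two sides at ωB97M-V/def2-TZVP//B3LYP-D3(BJ)/def2-SVP in the gas phase on the endo meta path.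

What can be said pair by pair? Within the meta pairing, the barrier in electronic energy above the separated molecules at ωB97M-V/def2-TZVP//B3LYP-D3(BJ)/def2-SVP in the gas phase on the endo meta path, 21.5 kcal/mol, is higher than that on the exo meta path, 20.2 kcal/mol. Between the endo ortho and exo meta forms, the barrier in electronic energy above the separated molecules at ωB97M-V/def2-TZVP//B3LYP-D3(BJ)/def2-SVP in the gas phase on the exo meta path, 20.2 kcal/mol, is lower than that on the endo ortho path, 21.6 kcal/mol. For endo meta against exo ortho, the barrier in electronic energy above the separated molecules at ωB97M-V/def2-TZVP//B3LYP-D3(BJ)/def2-SVP in the gas phase on the endo meta path, 21.5 kcal/mol, and that on the exo ortho path, 20.6 kcal/mol, are about the same. The two exo forms remain: the barrier in electronic energy above the separated molecules at ωB97M-V/def2-TZVP//B3LYP-D3(BJ)/def2-SVP in the gas phase of the exo ortho path and that of the exo meta path lie 0.4 kcal/mol apart, which counts as about the same. The verdict of the calculation is accordingly limited: the exo meta path and the exo ortho path lie too close to name a winner.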